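`[CH:5]#[N+:3][CH2-:6].COC(OC)[CH:4]=[C:9](C)C>>COC(OC)[C@@H:4]1[CH:5]=[N:3][CH2:6][C:9]1(C)C`

`[CH:5]#[N+:3][CH2-:6].C[C:9](C)=[CH:4]Oc1ccccc1>>C[C:9]1(C)[CH2:6][N:3]=[CH:5][C@@H:4]1Oc1ccccc1`

Each of the two reactions drawn here, read from left to right, is a 1,3-dipolar cycloaddition of a nitrile ylide to an alkene.

The dimethoxymethyl member and the phenoxy member share the same nitrile ylide, a chain of three atoms: C5 carries one hydrogen and is triply bonded to N3, which has a formal positive charge, and N3 is joined to C6, a methylene end with a formal negative charge. Each alkene has C9, which bears two methyl groups, double-bonded to C4, which bears one hydrogen. In both members two bonds form: C5-C4 links the ylide's carbon C5 to the alkene carbon C4, and C6-C9 links the methylene end to C9. C4-C9 drops to a single bond, and no bond is drawn as breaking. The one group that is changed sits directly on C4, an atom that gains a bond. In the dimethoxymethyl member it is a carbon bearing two methoxy groups and one hydrogen; in the phenoxy member it is a benzene ring attached to C4 through oxygen. Each product is a five-membered cyclic imine with the ring atoms C4, C5, N3, C6 and C9. N3 and C5 share the ring's double bond, C9 retains both methyl groups, and C4 retains the changed group.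

For either member a barrier is the height above the separated molecules; the numbers compared are electronic energies at B3LYP-D3(BJ)/def2-SVP; which barrier is the lower is said only for gaps over 1.0 kcal/mol; no structure is optimised anew in the solvent model: the geometries are the gas-phase ones. The barriers in the gas phase are 7.1 kcal/mol for the dimethoxymethyl member and 8.5 kcal/mol for the phenoxy member; the gap is 1.4 kcal/mol, and the lower barrier is the dimethoxymethyl member's. For the dimethoxymethyl member the barrier in a conductor-like polarizable continuum model of acetonitrile is 9.2 kcal/mol, for the phenoxy member it is 10.9 kcal/mol: the dimethoxymethyl member has the lower barrier, by 1.7 kcal/mol. Between the gas phase and the conductor-like model of acetonitrile the two barriers move by +2.1 kcal/mol (the dimethoxymethyl member) and +2.4 kcal/mol (the phenoxy member); the gap between the two, counted as the phenoxy member's barrier less the dimethoxymethyl member's, changes from +1.4 kcal/mol to +1.7 kcal/mol, by 0.3 kcal/mol. Across 128 counted pairs of 130 reactions in this class, 2.0 kcal/mol is the median size of a barrier's move and 0.5 kcal/mol that of a gap's; eight of ten gaps move by 1.0 kcal/mol or less; 94 of the pairs have a gap that is called in the gas phase: in the conductor-like model of acetonitrile the order is kept in 87 of these, turned round in none and too close to call in 7; the class's count takes in this pair too. For a further pair of this class, the gap in the gas phase stands for the gap in the conductor-like model of acetonitrile, give or take 1.0 kcal/mol in eight cases of ten; a single barrier is another matter: its median move, 2.0 kcal/mol, is at least twice the gap's, 0.5 kcal/mol; none of these numbers says how accurate the continuum model is. With 0.3 kcal/mol, the move of this pair's gap lies within the allowance of 1.0 kcal/mol; the pair's order holds: the dimethoxymethyl member has the lower barrier in the gas phase and in the conductor-like model of acetonitrile.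

How often such an estimate holds was counted on some computed cases of the class; for further cases it may hold less often.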